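On seeing the two structures, the forecaster reasoned that the charged three-atom chain in one of them would be the reactive part of the pair. The step as drawn is `CC[C:8]#[N+:6][CH2-:4].CS[C:1]#[CH:2]>>CC[C:8]1=[N:6][CH2:4][C:1](SC)=[CH:2]1`. As drawn, from left to right, this step is a 1,3-dipolar cycloaddition of a nitrile ylide to an alkyne. Partner A is `[CH2-:4][N+:6]#[C:8]CC`, which bears C4, N6 and C8, and partner B is `[CH:2]#[C:1]SC`, which bears C1 and C2. In partner A the formal negative charge stands on the methylene carbon C4, the formal positive charge stands on N6, and C8 carries the ethyl group. In partner B the methylthio group sits on C1, and C2 is the terminal carbon with its hydrogen. Two new bonds form, C8-C2 and C4-C1. They join the ends of the three-atom chain to the two carbons of the alkyne unit, and C2-C1 and C8-N6 each drop to a double bond. The product is a five-membered ring that holds one nitrogen atom, with the ethyl group and the methylthio group on its carbons.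

The forecaster reasoned that the high-lying occupied orbital of the dipole would let it couple readily with this alkyne. It reasoned that an alkyne without withdrawing groups should still demand a barrier, and it expected the reactivity of the dipole to keep that barrier low. The forecaster expected some stabilisation of the complex to be given back on the way up from it. For the geometry, the forecaster reasoned that the methylthio group would push electron density toward C2 by lone-pair donation. That should make C2 the more nucleophilic alkyne carbon. It took C8 for the electrophilic carbon, probably mistakenly, since the nitrile carbon is usually the nucleophilic end of such an ylide, and on that premise it expected C2 to pair with C8 and C1 to pair with the carbanion-like C4. The forecaster concluded that the C8-C2 contact should be the tighter of the two at the transition state, with both contacts still long. The forecaster argued that two new sigma bonds would make the step strongly exothermic, and it expected an early transition state on those grounds.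

Three questions come out of this: how long the contacts are, how far the bonds have come and how high the climb is. The calculation locates a saddle point with a single imaginary frequency of 253i cm-1, and along the path the bonds change in one stage. The finished ring has C8-C2 at 1.47 Å at the product end of the path and C4-C1 at 1.52 Å. Between the two partners the optimised structure has C8-C2 at 2.39 Å at the transition state. The forecast of 2.25 Å for C8-C2 turned out 0.14 Å too short, which counts as a hit. Across the other gap stands C4-C1 at 2.68 Å. The forecast of 2.40 Å for C4-C1 turned out 0.28 Å too short. The motion across the saddle point divides between the two contacts: C8-C2 makes up 43% of the stretching of the two forming bonds in the imaginary mode, and C4-C1 makes up 57% of the stretching of the two forming bonds in the imaginary mode.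

How far have the bonds come at this point? The bond orders are of Wiberg's kind, in the IAO basis and the charges are IAO charges, at B3LYP-D3(BJ)/def2-SVP. On that scale the two new contacts carry a C8-C2 bond order of 0.22 at the transition state and a C4-C1 bond order of 0.15. Inside the partners the same structure has a C2-C1 bond order of 2.57 and a C4-N6 bond order of 1.49. C8-C2 has covered 18% of the way to its product bond order, and C4-C1 has covered 14% of the way to its product bond order. On average the two forming bonds stand at 16% of their change in bond order, with a synchronicity of 0.87 at the transition state. The blind forecast that the transition state would be early holds: the transition state is early.

Next come the frontier orbitals and the charge. Between the orbitals of the two partners, the gap from the HOMO of partner B to the LUMO of partner A at B3LYP-D3(BJ)/def2-SVP, 6.1 eV, is larger than the gap from the HOMO of partner A to the LUMO of partner B at B3LYP-D3(BJ)/def2-SVP, 5.2 eV. As for the charge, partner A has given up 0.15 e of charge at the transition state, and partner B has taken up 0.15 e of charge at the transition state.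

Energies come last. Energies are given in electronic energy at PBE0-D3(BJ)/def2-TZVP//B3LYP-D3(BJ)/def2-SVP in the gas phase and a barrier is counted from the complex of the two partners, unless something else is named. The step as a whole comes with a -100.9 kcal/mol reaction energy at PBE0-D3(BJ)/def2-TZVP//B3LYP-D3(BJ)/def2-SVP in the gas phase, in electronic energy, between the minima at the two ends of the path. Bending the first molecule into shape costs 7.0 kcal/mol of electronic energy to distort partner A into its transition-state shape at B3LYP-D3(BJ)/def2-SVP in the gas phase. The second one requires 5.0 kcal/mol of electronic energy to distort partner B into its transition-state shape at B3LYP-D3(BJ)/def2-SVP in the gas phase. Set against these stands an electronic interaction energy of -10.4 kcal/mol between the two distorted partners at the transition state at B3LYP-D3(BJ)/def2-SVP in the gas phase. What remains is the height of the climb itself. Keeping the structures of the saddle point and of the minima on both sides as B3LYP-D3(BJ)/def2-SVP gave them, the barrier in electronic energy above the complex of the two partners in the gas phase is 5.4 kcal/mol at B3LYP-D3(BJ)/def2-SVP, 6.2 kcal/mol at B3LYP/6-31G(d), 7.3 kcal/mol at ωB97M-V/def2-TZVP, 7.3 kcal/mol at ωB97X-D/def2-SVP and 4.5 kcal/mol at PBE0-D3(BJ)/def2-TZVP. The blind forecast of 9.0 kcal/mol for the barrier in electronic energy above the complex of the two partners at PBE0-D3(BJ)/def2-TZVP//B3LYP-D3(BJ)/def2-SVP in the gas phase turned out 4.5 kcal/mol too high.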